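On seeing the two structures, a forecaster would look for the atoms that are to be joined. The reaction as drawn is `N#CC/[CH:9]=[S+:4]/[O-:1].FC(F)(F)[C:7]#[CH:8]>>N#CC[C@@H:9]1[S:4][O:1][CH:8]=[C:7]1C(F)(F)F`. As drawn, from left to right, this step is a 1,3-dipolar cycloaddition of a sulfine (a thiocarbonyl oxide) to an alkyne. Partner A is `N#CC/[CH:9]=[S+:4]/[O-:1]`, which bears O1, S4 and C9, and partner B is `[CH:8]#[C:7]C(F)(F)F`, which bears C7 and C8.

In partner A, S4 stands between C9 and O1, and a cyanomethyl group hangs on C9. In partner B, the trifluoromethyl group stands on C7, and C8 is the terminal carbon of the triple bond. C9-C7 and O1-C8 form, so a ring of five atoms closes, made of C9, S4, O1, C8 and C7. The drawn product has a double bond between C7 and C8, and the C9-S4 double bond has become a single bond.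

The forecaster reasoned that the trifluoromethyl group would pull electron density toward C7. It expected partner B to behave as the electron-poor partner and partner A as the electron-rich one. The forecaster thought the cyanomethyl group on C9 would do little. It reasoned that O1 would be the more nucleophilic end of partner A because of its formal negative charge. C8 should take the attack of O1, since negative character would then gather on C7 beside the trifluoromethyl group. The forecaster concluded that O1-C8 should be further advanced than C9-C7 at the transition state. It also argued that a carbon-oxygen bond would be intrinsically shorter than a carbon-carbon bond. It expected O1-C8 to be the shorter of the two forming bonds. The forecaster argued that an alkyne would be stiff to bend and that the sulfine would give up some of its stabilization on bending. The forecaster judged that this stiffness would set the height of the barrier. It expected a central transition state.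

Now the saddle point itself. The optimised structure has a C9-C7 distance of 2.32 Å at the transition state. The forecast of 2.40 Å for C9-C7 came out 0.08 Å too long, which counts as a hit. At the oxygen end the structure has an O1-C8 distance of 2.05 Å. The forecast of 2.02 Å for O1-C8 came out 0.03 Å too short, which counts as a hit. The product has a C9-C7 distance of 1.51 Å at the product end of the path and an O1-C8 distance of 1.34 Å.

Lengths give one view of the structure, and electron counts give another. Bond orders are Wiberg bond orders in the IAO basis and charges are IAO charges, at B3LYP-D3(BJ)/def2-SVP. The two new bonds show a C9-C7 bond order of 0.29 at the transition state and an O1-C8 bond order of 0.34. In the old skeleton the calculation has a C9-S4 bond order of 1.39, a C7-C8 bond order of 2.47 and an S4-O1 bond order of 1.17. How far have the two new bonds come? C9-C7 has covered 29% of the way to its product bond order, and O1-C8 has covered 29% of the way to its product bond order. On average the two forming bonds stand at 29% of their change in bond order. At the transition state, C9-C7 and O1-C8 are about equally far along, with a synchronicity of 1.00 at the transition state. The blind forecast that the transition state would be central does not hold: this is an early transition state. Along the path the bonds change in one stage.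

Some charge has moved between the molecules by this point: partner A has given up 0.04 e of charge at the transition state, and partner B has taken up 0.04 e of charge at the transition state. On the orbital side, partner A has the HOMO of partner A at -7.5 eV at B3LYP-D3(BJ)/def2-SVP and the LUMO of partner A at -2.7 eV at B3LYP-D3(BJ)/def2-SVP. Partner B has the HOMO of partner B at -8.9 eV at B3LYP-D3(BJ)/def2-SVP and the LUMO of partner B at -0.3 eV at B3LYP-D3(BJ)/def2-SVP. The gap from the HOMO of partner B to the LUMO of partner A at B3LYP-D3(BJ)/def2-SVP, 6.2 eV, is smaller than the gap from the HOMO of partner A to the LUMO of partner B at B3LYP-D3(BJ)/def2-SVP, 7.2 eV.

That leaves the cost of reaching this structure. The level is ωB97M-V/def2-TZVP//B3LYP-D3(BJ)/def2-SVP in the gas phase and the energies are given in electronic energy, unless something else is named; a barrier is counted from the separated molecules. Bending the molecules into shape is the price paid, and the electronic distortion energy of partner A at B3LYP-D3(BJ)/def2-SVP in the gas phase, 10.1 kcal/mol, and that of partner B, 10.2 kcal/mol, are about the same. Against that price stands an electronic interaction energy of -14.7 kcal/mol between the two distorted partners at the transition state at B3LYP-D3(BJ)/def2-SVP in the gas phase. The 10.1 kcal/mol of electronic energy to distort partner A, the 10.2 kcal/mol of electronic energy to distort partner B and the electronic interaction energy of -14.7 kcal/mol between them add up to the barrier of 5.6 kcal/mol in electronic energy above the separated molecules at B3LYP-D3(BJ)/def2-SVP in the gas phase.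

Across the whole step the calculation gives a -62.8 kcal/mol reaction energy in electronic energy between the separate, relaxed molecules of the two sides at ωB97M-V/def2-TZVP//B3LYP-D3(BJ)/def2-SVP in the gas phase. The height of the step comes out as a barrier in electronic energy above the separated molecules at ωB97M-V/def2-TZVP//B3LYP-D3(BJ)/def2-SVP in the gas phase that comes to 16.4 kcal/mol. The blind forecast of 19.0 kcal/mol for the barrier in electronic energy above the separated molecules at ωB97M-V/def2-TZVP//B3LYP-D3(BJ)/def2-SVP in the gas phase came out 2.6 kcal/mol too high.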